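What could the forecaster see, and what not? It had the two reactants, `[H]/N=C(C)/[C:7](C)=[N:3]/[H]` and `C[CH2:4][OH:8]`, the product `[H]/N=C(\C)[C:7](C)([NH:3][CH2:4]C)[OH:8]`, and the list of bonds that change. It saw no energy, no length and no bond order from the calculation.

What do the drawn structures say? The ethanol carbon C4 gives up its oxygen: C4-O8 breaks. In the product C4 sits on the imine nitrogen, where C4-N3 forms, and the hydroxyl oxygen sits on the imine carbon, where O8-C7 forms. The double bond C7-N3 drops to a single bond. The reacting atoms C7, N3, C4 and O8 make a ring of four atoms at the transition state. The second imine group of the reactant is drawn unchanged in the product.

How did the forecaster arrive at a barrier? The forecaster pictured N3 displacing oxygen at a saturated primary carbon, with C7 expected to catch the departing oxygen. It reasoned that the four-membered arrangement would force poor angles at C4 and a poorly aligned approach of O8 to C7. The forecaster judged N3 a weak nucleophile and the oxygen a poor leaving group with no acid to assist. The ethyl group was thought to be unactivated. From these points a high barrier was expected.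

How did it picture the saddle point? The forecaster argued that breaking at C4 and bonding at both N3 and C7 would all have to be advanced before any stabilisation could appear. It therefore expected a central transition state. Both forming bonds were expected to be stretched, and the forecaster thought that C4-N3 would be the longer of the two.

The saddle point and the energies are the RGD1 data set's: electronic energies at B3LYP-D3/TZVP in the gas phase, each side as the set optimised it, each molecule on its own. The set assigned the saddle point to this reaction with a trained classifier and reports no path followed from it at a DFT level. Bond orders (Wiberg, IAO basis) and IAO charges are ours, at B3LYP-D3(BJ)/def2-SVP on the set's geometries.

How long are the forming bonds at the saddle point? The optimised structure has a C4-N3 distance of 2.40 Å at the transition state. For this contact, the forecast of 2.05 Å for C4-N3 is 0.35 Å shorter than the calculated value. The oxygen end of the ring shows an O8-C7 distance of 1.53 Å. The forecast of 1.95 Å for O8-C7 is 0.42 Å longer than the calculated value. The breaking bond comes with a C4-O8 distance of 2.04 Å.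

How far has each bond come? In terms of bond order, C4-N3 has made 40% of its change in bond order, and O8-C7 has made 79% of its change in bond order. For the breaking bond, C4-O8 has made 61% of its change in bond order. Over the set, on average the three forming and breaking bonds stand at 60% of their change in bond order. On where the saddle point lies between the two sides: the blind forecast that the transition state would be central holds: the saddle point is central.

How do the two sides compare in energy? The calculation finds a reaction energy that comes to -15.4 kcal/mol. The way back has an 81.9 kcal/mol reverse barrier above the product.

How high is the climb in the forward direction? It comes out as a barrier of 66.5 kcal/mol above the separate reactants. As to that height, the blind forecast of 48.0 kcal/mol for the barrier lies 18.5 kcal/mol under the calculated value.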